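`CC(C)O[C:6]1=[CH:7][C:1](=[O:4])[C:5](=[O:8])[O:10]1`

Both reactions start from the same ring and break it in the same way. C1 carries the ketone oxygen O4, C5 carries O8, C5 is tied to O10, and C6 and C7 share the ring's carbon-carbon double bond. Two bonds break, O10-C5 and C5-C1, and C5 leaves with O8 as carbon monoxide, with C5-O8 rising to a triple bond. In the open chain that remains, O10-C6 rises to a double bond, C7-C6 drops to a single bond, C1-C7 rises to a double bond, and C7, C1 and O4 end up as a ketene.

One group differs, the one on C6. The isopropoxy member is `CC(C)O[C:6]1=[CH:7][C:1](=[O:4])[C:5](=[O:8])[O:10]1` and the difluoromethyl member is `FC(F)[C:6]1=[CH:7][C:1](=[O:4])[C:5](=[O:8])[O:10]1`. In the isopropoxy member an oxygen joins the group to C6; in the difluoromethyl member a carbon does. C6 loses no bond and gains none, yet it stands next to O10, the atom that parts from C5. The group is one atom away from a bond that breaks.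

Two things have to be known before anything can be said about this group. Does it touch the barrier at all? And if it does, what differs at the transition state?

Energies are given in electronic energy at ωB97M-V/def2-TZVP//B3LYP-D3(BJ)/def2-SVP in the gas phase, unless something else is named, and a barrier is counted from the reactant at its lowest located minimum. In the calculation, going from the difluoromethyl member to the isopropoxy member lowers the barrier in electronic energy above the reactant at its lowest located minimum at ωB97M-V/def2-TZVP//B3LYP-D3(BJ)/def2-SVP in the gas phase by 7.0 kcal/mol, from 24.6 kcal/mol to 17.6 kcal/mol. A sceptic wants a second figure for the same pair. The barrier in electronic energy above the reactant at its lowest located minimum at B3LYP-D3(BJ)/def2-SVP in the gas phase for the isopropoxy member, 18.2 kcal/mol, is lower than that for the difluoromethyl member, 23.9 kcal/mol.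

Now the transition states, where the state of each bond has to be read member by member. The charges are IAO charges and the bond orders are of Wiberg's kind, in the IAO basis, at B3LYP-D3(BJ)/def2-SVP. The group stands next to O10, and the bond to ask about is O10-C5. How does it stand against C5-C1 in the isopropoxy member? At the transition state of the isopropoxy member, C5-C1 is less advanced than O10-C5. And in the difluoromethyl member? O10-C5 is further along than C5-C1 at the transition state of the difluoromethyl member. Where on the path do these saddle points sit? The transition state is late in both members. What of the progress of the two breaking bonds, the atom that leaves, and the evenness of the change? The two members are about the same in the mean share of their change in bond order that the two breaking bonds have made, the charge on C5 and the synchronicity, all at the transition state.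

Where does each step end, once carbon monoxide and the open chain stand apart? The reaction energy in electronic energy between the separate, relaxed molecules of the two sides at ωB97M-V/def2-TZVP//B3LYP-D3(BJ)/def2-SVP in the gas phase for the difluoromethyl member, 9.9 kcal/mol, is higher than that for the isopropoxy member, 2.4 kcal/mol.

That leaves the atom beside the group. O10 parts from C5 and ends as the carbonyl oxygen on C6. What charge does it hold on the way? The charge on O10 at the transition state of the difluoromethyl member, -0.40 e, is more positive than that at the transition state of the isopropoxy member, -0.46 e. Does the charge on O10 go along with the barrier in this pair?

In this pair the lower barrier in electronic energy above the reactant at its lowest located minimum at ωB97M-V/def2-TZVP//B3LYP-D3(BJ)/def2-SVP in the gas phase goes with the more negative charge on O10 at the transition state.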